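`[N-:7]=[N+:1]=[O:4].COC[CH:2]=[CH2:3]>>COC[C@H:2]1[N:7]=[N:1][O:4][CH2:3]1`

`[N-:7]=[N+:1]=[O:4].C1CC1[CH:2]=[CH2:3]>>C1CC1[C@@H:2]1[N:7]=[N:1][O:4][CH2:3]1`

The pair shown is made of two reactions of a single class: from left to right as drawn, a 1,3-dipolar cycloaddition of nitrous oxide to an alkene each time.

Both reactions have the same partner on the left-hand side, nitrous oxide, with its atoms in the chain N7, N1, O4, and both have an alkene whose double bond joins C2 to the methylene end C3. On the right-hand side of each stands one product, a ring of five atoms running C2, N7, N1, O4, C3. Two bonds are new in both: O4-C3 forms and N7-C2 forms. O4-N1 drops to a single bond, C3-C2 drops to a single bond, and the charges drawn on N7 and N1 are gone. No bond breaks. The one changed group stands on C2: a methoxymethyl group in the methoxymethyl member, a cyclopropyl ring joined through one of its carbons in the cyclopropyl member. On each side it sits directly on an atom whose bonds change, an alkene carbon on the left-hand side and the ring carbon bonded to N7 on the right-hand side.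

Reaction energies are ranked with their signs, the more negative being the lower, and not ranked at 1.0 kcal/mol or less apart; reactants and products keep their gas-phase structures, and the solvent model is applied to these in a single-point calculation; the four reaction energies are electronic energies, computed at B3LYP-D3(BJ)/def2-SVP; both reaction energies are defined alike: the difference between the separate, relaxed molecules of the two sides, with the left-hand side subtracted.

The methoxymethyl member has a reaction energy of -8.9 kcal/mol in the gas phase, the cyclopropyl member one of -6.8 kcal/mol; the two differ by 2.1 kcal/mol, with the methoxymethyl member the lower.

In a conductor-like polarizable continuum model of acetonitrile the methoxymethyl member shows a reaction energy of -11.7 kcal/mol, the cyclopropyl member one of -8.7 kcal/mol; the difference comes to 3.0 kcal/mol, and the lower value belongs to the methoxymethyl member.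

The difference, the cyclopropyl member's reaction energy less the methoxymethyl member's, is itself a reaction energy: that of a formal exchange, the cyclopropyl member's reaction run forwards and the methoxymethyl member's run backwards.

On going from the gas phase to the conductor-like model of acetonitrile the reaction energy of the methoxymethyl member shifts by -2.8 kcal/mol, the one of the cyclopropyl member by -1.9 kcal/mol; the difference reads +2.1 kcal/mol in the gas phase and +3.0 kcal/mol in the conductor-like model of acetonitrile and so changes by 0.9 kcal/mol.

The count for this class covers 104 pairs built from 119 reactions: a reaction energy shifts by 1.8 kcal/mol in the median, a difference by 0.6 kcal/mol (sizes only); eight in ten differences change by 1.3 kcal/mol at most; 76 pairs can be ranked in the gas phase, and in the conductor-like model of acetonitrile the ranking is unchanged in 65, reversed in 1 and lost, as too close, in 10; this pair is part of that count.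

If the pair is a new one of this class, the difference in the gas phase serves as the estimate in the conductor-like model of acetonitrile, to within 1.3 kcal/mol eight times out of ten; in 65 of the 76 ranked pairs the lower member stays the same; single reaction energies are shifted at least twice as much, 1.8 kcal/mol against 0.6 kcal/mol in the median; the counts compare one setting with the other and give no verdict on the continuum model.

For this pair the rule is off by 0.9 kcal/mol, a miss within the 1.3 kcal/mol that covers eight pairs in ten; and the methoxymethyl member keeps the lower reaction energy from the gas phase to the conductor-like model of acetonitrile.

How often such an estimate holds was counted on some computed cases of the class; for further cases it may hold less often.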